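A diazo group and a ketone carbonyl sit side by side in the reaction `COC(=O)OC[CH2:5][C:3](=O)[CH:8]=[N+:4]=[N-:9]>>COC(=O)OC[CH2:5][CH:8]=[C:3]=O.[N:4]#[N:9]`. The step drawn here, read from left to right, is a Wolff rearrangement.

In the reactant `COC(=O)OC[CH2:5][C:3](=O)[CH:8]=[N+:4]=[N-:9]`, C8 stands at the end of an open chain. It bears one hydrogen, is bonded to the carbonyl carbon C3, and carries the diazo unit of N4 and N9, drawn with a formal positive charge on N4 and a formal negative charge on N9. C3 holds the carbonyl oxygen and has two carbon neighbours: C8 on one side and the methylene carbon C5 on the other. C5 bears two hydrogens and is bonded to a further methylene group, unlabelled, whose oxygen belongs to a methyl carbonate. The three carbons C5, C3 and C8 therefore lie in a row, with the ketone carbon in the middle and the diazo carbon at the end.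

Five bonds change in this step. C8-N4 breaks, which separates the two nitrogen atoms from the carbon chain. N4-N9, drawn as a double bond in the reactant, is the triple bond of dinitrogen, `N#N`, in the product. C5-C3 breaks and C5-C8 forms, so the methylene carbon C5 is now bonded to the former diazo carbon. C3-C8 rises to a double bond. What is new in the product `COC(=O)OC[CH2:5][CH:8]=[C:3]=O` is a ketene unit: C3 bears two double bonds, one to its oxygen and one to C8, and C8 bears one hydrogen and the chain through C5. Both products are uncharged as drawn. The methyl carbonate is drawn unchanged in the product.

B3LYP-D3(BJ)/def2-SVP for energies, geometries and harmonic frequencies alike, an ideal gas at 298.15 K and 1 atm; in this class one molecule passes through the saddle point, and barriers count from the reactant at its lowest located minimum. A Gibbs free energy of activation adds to the electronic barrier the changes in zero-point energy, thermal enthalpy and, times minus the temperature, entropy. In electronic energy 45.1 kcal/mol, in free energy 38.8 kcal/mol: this reaction's correction comes to -6.3 kcal/mol. One molecule keeps its translation and nearly all its rotation: the entropy term alone comes to -3.2 kcal/mol. Four in five of 104 counted reactions of the class show a correction from -5.6 kcal/mol to -3.6 kcal/mol, median -4.9 kcal/mol; here it lies under that range. A margin of 1.3 kcal/mol around the electronic barrier less 4.9 kcal/mol took in at least four in five of these reactions: keep it for a further reaction. 45.1 kcal/mol less 4.9 kcal/mol leaves 40.2 kcal/mol; computed: 38.8 kcal/mol; the gap, 1.4 kcal/mol, lies outside the margin. With the geometries unchanged, a better level, ωB97M-V/def2-TZVP, gives this step an electronic barrier of 33.0 kcal/mol.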